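Let us put the two partners on the board. The chain of three nitrogens in `CC(=O)[N-:1]/[N+:8](C)=[N:4]/C(F)(F)F` has N1 at one end, with the acetyl group and the formal negative charge. N8 stands in the middle with its methyl group, and N4 closes the chain with the trifluoromethyl group. The alkyne `[CH:2]#[C:5]C` has a hydrogen on C2 and a methyl group on C5. In `[CH:2]#[C:5]CC#N` the group on C5 is a cyanomethyl group, with a methylene carbon between C5 and the cyano group. That is the one change, and it sits on an atom that forms a new bond. Two bonds form, N4-C2 and N1-C5, and a five-membered ring closes.

What would one say from these drawings alone? The forecaster reasoned that the main orbital interaction would run from the filled orbital of the nitrogen chain into the empty orbital of the alkyne. It expected N1 to reach toward C5 in that interaction. It reasoned that a methyl group would slightly raise the alkyne orbitals. The forecaster expected the cyanomethyl group to pull density through the intervening carbon and to lower the empty orbital. The forecaster concluded that the cyanomethyl member would have the lower barrier. It judged the gap to be small.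

What follows is electronic energy at ωB97M-V/def2-TZVP on geometries from B3LYP-D3(BJ)/def2-SVP in the gas phase wherever nothing else is named, with each barrier counted from the separated molecules. On the direction of the effect, the blind forecast that the cyanomethyl member would have the lower barrier holds: the barrier in electronic energy above the separated molecules at ωB97M-V/def2-TZVP//B3LYP-D3(BJ)/def2-SVP in the gas phase for the methyl member, 13.9 kcal/mol, is higher than that for the cyanomethyl member, 10.1 kcal/mol. The blind forecast of 1.5 kcal/mol for the gap by which the cyanomethyl member would lie below the other, both barriers taken in electronic energy above the separated molecules at ωB97M-V/def2-TZVP//B3LYP-D3(BJ)/def2-SVP in the gas phase, came out 2.3 kcal/mol too small. The barrier in electronic energy above the separated molecules at ωB97M-V/def2-TZVP//B3LYP-D3(BJ)/def2-SVP in the gas phase of the cyanomethyl member lies 3.8 kcal/mol below that of the methyl member.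

For the transition states, bond orders are Wiberg bond orders in the IAO basis and charges are IAO charges, at B3LYP-D3(BJ)/def2-SVP. We go back to C5, where the group sits, and to the bond it forms with N1. N1-C5 at the transition state of the cyanomethyl member, 2.18 Å, is shorter than that bond at the transition state of the methyl member, 2.24 Å. At the other end of the new ring we look at N4-C2, and the two transition states show N4-C2 measuring 2.12 Å at the transition state of the methyl member and N4-C2 measuring 2.15 Å at the transition state of the cyanomethyl member.

How evenly do the two new bonds come within each member? N1-C5 at the transition state of the methyl member, 2.24 Å, is longer than N4-C2, 2.12 Å. At the transition state of the cyanomethyl member, N4-C2 and N1-C5 are about equally far along. As for the position along the path, the transition state is early in both members.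

Now the atoms themselves. The two members are about the same in the charge on N4, the charge on N1 and the charge on C5, all at the transition state. On the terminal alkyne carbon we read -0.20 e on C2 at the transition state of the methyl member and -0.18 e on C2 at the transition state of the cyanomethyl member.

Where does the step end? Both members arrive at the closed ring, and the reaction energy in electronic energy between the separate, relaxed molecules of the two sides at ωB97M-V/def2-TZVP//B3LYP-D3(BJ)/def2-SVP in the gas phase for the cyanomethyl member, -69.6 kcal/mol, is lower than that for the methyl member, -66.3 kcal/mol. Here is a second pair of barriers for the board: the barrier in electronic energy above the separated molecules at B3LYP-D3(BJ)/def2-SVP in the gas phase for the methyl member, 7.3 kcal/mol, is higher than that for the cyanomethyl member, 3.5 kcal/mol.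

And the N1-C5 distance at the transition state, does it go along with the barrier?

In this pair the lower barrier in electronic energy above the separated molecules at ωB97M-V/def2-TZVP//B3LYP-D3(BJ)/def2-SVP in the gas phase goes with the shorter N1-C5 distance at the transition state.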